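`C=[C:6]1[O:1][C:2](=O)[C@:8]1(C)C(F)F`

A methyl group and a difluoromethyl group sit on C8, a methylene group is double-bonded to C6, and a carbonyl oxygen sits on C2 in the reaction `C=[C:6]1[O:1][C:2](=O)[C@:8]1(C)C(F)F>>C=[C:6]=[O:1].C[C:8](C(F)F)=[C:2]=O`. As drawn, from left to right, this step is a [2+2] cycloreversion of a 4-alkylidene beta-lactone to two ketenes. The reactant holds a four-membered ring. Its bonds join C6 to O1, O1 to C2, C2 to C8 and C8 to C6. C8 is the stereocentre of the reactant, with four carbon neighbours: the methyl carbon, the difluoromethyl carbon, C2 and C6. The product side holds two separate molecules. One is the unsubstituted ketene, a chain of the methylene carbon, C6 and O1. The other is a disubstituted ketene, in which C8 carries the methyl and difluoromethyl groups and is bonded to C2, and C2 to the carbonyl oxygen. C8-C6 breaks, and C2-O1 breaks. C8-C2 rises to a double bond, and O1-C6 rises to a double bond. Two double bonds meet at C6 in one product and at C2 in the other. C8 has three neighbours in its product and carries no stereo mark there. Both levels are run on one set of geometries, from B3LYP-D3(BJ)/def2-SVP; a reaction energy is the difference between the separate, relaxed molecules of the two sides; the energies are electronic, in the gas phase. The reaction energy of this step is 29.0 kcal/mol at B3LYP-D3(BJ)/def2-SVP, 21.0 kcal/mol at B3LYP-D3(BJ)/def2-TZVP, a shift of -8.0 kcal/mol. Within the class, over 54 counted steps, shifts run from -7.4 kcal/mol to -6.0 kcal/mol in eight cases of ten, with a median of -6.3 kcal/mol; among those counted, this step lies under that span. With a further step of this class in hand, its reaction energy at B3LYP-D3(BJ)/def2-SVP less 6.3 kcal/mol stands for the one at B3LYP-D3(BJ)/def2-TZVP, with a margin of 1.1 kcal/mol, as far as that span reaches from the median; such a margin covers the move from one level to the other and says nothing of the error left at the second. Worked on this step, 29.0 kcal/mol less 6.3 kcal/mol makes 22.7 kcal/mol; at B3LYP-D3(BJ)/def2-TZVP the calculation gives 21.0 kcal/mol, 1.7 kcal/mol away, outside the margin. B3LYP-D3(BJ)/def2-TZVP puts this step's reaction energy too low: on the same geometries ωB97M-V/def2-TZVP gives +28.3 kcal/mol.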